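Two bonds have to change in `COCC[S:6]C.COC(=O)[CH2:3][Cl:2]>>COCC[S@@+:6](C)[CH2:3]C(=O)OC.[Cl-:2]`: S6-C3 forms and C3-Cl2 breaks. What do you see on each side? S6 carries a methyl group and a methoxyethyl chain. C3 is the methylene carbon between the ester group and Cl2. In the product S6 has three carbon neighbours and a formal positive charge, and Cl2 stands alone as chloride. The step drawn here, read from left to right, is a bimolecular alkylation of a sulfide by an alkyl halide to a sulfonium salt.

Now, you will often hear "the barrier" of a step quoted as one number. So ask with me: how high is it here? From which point do you count? What happens to the number at another level of theory, on the very same structures? And what does the surrounding medium do to it?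

We need a convention before any energy. Here, the level is ωB97M-V/def2-TZVP//B3LYP-D3(BJ)/ma-def2-SVP (with p functions on hydrogen) in a conductor-like polarizable continuum model of acetonitrile and the energies are given in electronic energy, unless something else is named; a barrier is counted from the separated molecules; the geometries were optimised in that medium too. The calculation gives this step a barrier in electronic energy above the separated molecules at ωB97M-V/def2-TZVP//B3LYP-D3(BJ)/ma-def2-SVP (with p functions on hydrogen) in a conductor-like polarizable continuum model of acetonitrile that comes to 18.4 kcal/mol.

Is that the only way to count? Look at the reactant end of the path. The two molecules meet there in a complex, and that minimum is a starting point of its own. Start the count there and the same saddle point has a barrier in electronic energy above the complex of the two partners at ωB97M-V/def2-TZVP//B3LYP-D3(BJ)/ma-def2-SVP (with p functions on hydrogen) in a conductor-like polarizable continuum model of acetonitrile that comes to 24.2 kcal/mol.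

How far apart do the two zeros lie? For that, turn to the level on which the structures were optimised. Counted from the complex of the two partners the barrier in electronic energy at B3LYP-D3(BJ)/ma-def2-SVP (with p functions on hydrogen) in a conductor-like polarizable continuum model of acetonitrile is 6.4 kcal/mol higher than counted from the separated molecules. The depth of the complex is no sharp number here: in a double-zeta basis close partners borrow each other's basis functions, and that lowers both the complex and the transition state by a few kcal/mol against the separated molecules.

Next, go back to the separated molecules as your zero and vary the level alone. What does each one make of the same structures? Keeping the structures of the saddle point and of the minima on both sides as B3LYP-D3(BJ)/ma-def2-SVP (with p functions on hydrogen) gave them, the barrier in electronic energy above the separated molecules in a conductor-like polarizable continuum model of acetonitrile is 9.2 kcal/mol at B3LYP-D3(BJ)/ma-def2-SVP (with p functions on hydrogen), 11.0 kcal/mol at B3LYP-D3(BJ)/def2-TZVP, 18.7 kcal/mol at M06-2X/def2-TZVP and 18.4 kcal/mol at ωB97M-V/def2-TZVP.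

Now the medium, and you can take three of them in turn. Going from the gas phase to a conductor-like polarizable continuum model of dichloromethane at B3LYP-D3(BJ)/ma-def2-SVP (with p functions on hydrogen), both on the geometries optimised in a conductor-like polarizable continuum model of acetonitrile, in electronic energy, lowers the barrier, counted from the separated molecules, by 4.8 kcal/mol. The second case is our home medium. Going from the gas phase to a conductor-like polarizable continuum model of acetonitrile at B3LYP-D3(BJ)/ma-def2-SVP (with p functions on hydrogen), both on the geometries optimised in a conductor-like polarizable continuum model of acetonitrile, in electronic energy, lowers the barrier, counted from the separated molecules, by 5.5 kcal/mol. And the third? Going from the gas phase to a conductor-like polarizable continuum model of water at B3LYP-D3(BJ)/ma-def2-SVP (with p functions on hydrogen), both on the geometries optimised in a conductor-like polarizable continuum model of acetonitrile, in electronic energy, lowers the barrier, counted from the separated molecules, by 5.6 kcal/mol.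

Where does the step lead, then? The path ends at the sulfonium salt and chloride. The step has a reaction energy in electronic energy between the minima at the two ends of the path at B3LYP-D3(BJ)/ma-def2-SVP (with p functions on hydrogen) in a conductor-like polarizable continuum model of acetonitrile that comes to -5.4 kcal/mol. The step shows a reaction energy in electronic energy between the minima at the two ends of the path at ωB97M-V/def2-TZVP//B3LYP-D3(BJ)/ma-def2-SVP (with p functions on hydrogen) in a conductor-like polarizable continuum model of acetonitrile that comes to -1.3 kcal/mol.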